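Two bonds have to be made and two have to be broken in `C1CC1[NH2+:1][BH3-:3].C[C:2](CCC#N)=[O:4]>>C1CC1[NH:1][BH2:3].C[C@@H:2](CCC#N)[OH:4]`: H1-O4 and H3-C2 form, while H1-N1 and B3-H3 break. The step drawn here, read from left to right, is a transfer of two hydrogens from an amine borane to a carbonyl group.

In `[BH3-:3][NH2+:1]C1CC1` the atom N1 bears H1 and a three-membered carbon ring, and it is bonded to B3, which bears H3 and two other hydrogens; as drawn, N1 carries a formal positive charge and B3 a formal negative one. In `C[C:2](=[O:4])CCC#N` the carbonyl carbon C2 carries a methyl group and a chain of two methylene units that ends in a cyano group, and O4 is the carbonyl oxygen. H1 moves from N1 to O4 and H3 moves from B3 to C2, so each atom of the carbonyl group takes up one hydrogen, and C2-O4 drops to a single bond. In `C[C@H:2]([OH:4])CCC#N` the atom C2 carries four different groups: the former H3, the oxygen O4 with the former H1 on it, the methyl group and the chain with its cyano group. The other product, `[BH2:3][NH:1]C1CC1`, still has N1 bonded to B3, and neither atom carries a formal charge as drawn.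

Following this path takes energies and bond orders. The level is B3LYP-D3(BJ)/def2-SVP in the gas phase, the energies are given in electronic energy and a barrier is counted from the complex of the two partners, unless something else is named. The charges are IAO charges and the bond orders are of Wiberg's kind, in the IAO basis.

Where on the path does the transition state lie? The transition state lies at 39% of the stretch of the path in which the bonds change, and judged by how far the bond changes have come, the transition state is early.

How high is the barrier? The calculation finds a barrier that comes to 12.9 kcal/mol above the complex of the two partners, in electronic energy at B3LYP-D3(BJ)/def2-SVP in the gas phase. Beside it stands a barrier that comes to 17.1 kcal/mol above the complex of the two partners, in electronic energy at ωB97M-V/def2-TZVP//B3LYP-D3(BJ)/def2-SVP in the gas phase.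

Do H1-N1 and H1-O4, the two bonds at the moving H1, change one after the other or together? Along the path H1-O4 and H1-N1 change together. The path runs in one stage.

How do the two bonds at H3 stand against each other at the transition state? At the transition state, B3-H3 and H3-C2 are about equally far along.

And how does H1-N1 stand against those two bonds there? At the transition state, H1-N1 is less advanced than H3-C2, and at the transition state, H1-N1 is less advanced than B3-H3.

The bonds to look at now are those of the two moving hydrogens: H1-O4 and H1-N1, H3-C2 and B3-H3. Once 50% of the stretch of the path in which the bonds change lies behind, the electronic energy at B3LYP-D3(BJ)/def2-SVP in the gas phase has come to 6.2 kcal/mol above the complex of the two partners; H1-O4 measures 1.05 Å (bond order 0.62), H3-C2 measures 1.18 Å (0.69), H1-N1 measures 1.46 Å (0.25), B3-H3 measures 1.53 Å (0.24).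

The same labels, H1-O4, H3-C2, H1-N1 and B3-H3, are the ones to read at the next point. Once 97% of that stretch lies behind, the energy has come to -7.2 kcal/mol; H1-O4 measures 0.98 Å (bond order 0.80), H3-C2 measures 1.11 Å (0.87), H1-N1 measures 1.94 Å (0.07), B3-H3 measures 1.91 Å (0.07).

The path goes on beyond the point at 97% of that stretch: the energy there is still 7.4 kcal/mol above the minimum at the product end of the path. The calculation gives a reaction energy that comes to -14.6 kcal/mol between the minima at the two ends of the path, in electronic energy at B3LYP-D3(BJ)/def2-SVP in the gas phase.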